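What sits on the reacting atoms of `C[CH2:9][OH:7].N#CC[N:8]=[CH2:4]>>C[CH:9]=[O:7].N#CC[NH:8][CH3:4]`? In the alcohol, C9 carries a methyl group, the oxygen O7 and the hydrogen H9, and O7 carries H7. In the imine, C4 is a methylene end joined by a double bond to N8. N8 carries a cyanomethyl group, which puts the cyano group one carbon away from N8.

Which bonds must change? Two break, H9-C9 and O7-H7. Two form, H9-C4 and H7-N8. C9-O7 rises to a double bond, and C4-N8 drops to a single bond. H9 passes from C9 to C4, and H7 passes from O7 to N8. The step drawn here, read from left to right, is an uncatalysed transfer of two hydrogens from an alcohol to an imine.

What would one expect from these structures alone? The forecaster reasoned that taking two hydrogens off the alcohol would cost energy. It expected the unstabilized imine to pay back somewhat more on taking them up. The cyano group should act on imine and amine about equally. The forecaster concluded that the step should release energy on balance.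

For the barrier, the forecaster pictured both hydrogens moving at once through a cyclic arrangement. It reasoned that no metal or acid would be there to polarize the partners. The carbon-hydrogen bond at C9 should break largely before C4 had gained much bonding. The forecaster judged the imine a better acceptor than a ketone, yet it expected a demanding climb all the same.

How high is the barrier? The setting, unless another is named: electronic energy, ωB97M-V/def2-TZVP//B3LYP-D3(BJ)/def2-SVP, the gas phase, with a barrier measured from the separated molecules. The calculation finds a barrier that comes to 28.4 kcal/mol in electronic energy above the separated molecules at ωB97M-V/def2-TZVP//B3LYP-D3(BJ)/def2-SVP in the gas phase. As to the height of this climb, the blind forecast of 37.0 kcal/mol for the barrier in electronic energy above the separated molecules at ωB97M-V/def2-TZVP//B3LYP-D3(BJ)/def2-SVP in the gas phase came out 8.6 kcal/mol too high.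

What do other levels make of the same geometries? With the saddle point and the minima on both sides kept as optimised at B3LYP-D3(BJ)/def2-SVP, the barrier in electronic energy above the separated molecules in the gas phase comes to 17.8 kcal/mol at B3LYP-D3(BJ)/def2-SVP, 23.7 kcal/mol at B3LYP-D3(BJ)/def2-TZVP, 28.0 kcal/mol at M06-2X/def2-TZVP, 15.7 kcal/mol at PBE0-D3(BJ)/def2-SVP and 28.4 kcal/mol at ωB97M-V/def2-TZVP.

How far does each one move the number away from the level of the geometries? In electronic energy in the gas phase, the change from B3LYP-D3(BJ)/def2-SVP to B3LYP-D3(BJ)/def2-TZVP//B3LYP-D3(BJ)/def2-SVP raises the barrier, counted from the separated molecules, by 5.9 kcal/mol. Next, in electronic energy in the gas phase, the change from B3LYP-D3(BJ)/def2-SVP to M06-2X/def2-TZVP//B3LYP-D3(BJ)/def2-SVP raises the barrier, counted from the separated molecules, by 10.2 kcal/mol. Then, in electronic energy in the gas phase, the change from B3LYP-D3(BJ)/def2-SVP to PBE0-D3(BJ)/def2-SVP//B3LYP-D3(BJ)/def2-SVP lowers the barrier, counted from the separated molecules, by 2.1 kcal/mol.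

Does a surrounding continuum move the barrier? The barrier, counted from the separated molecules, rises by 1.4 kcal/mol on the way from the gas phase into a conductor-like polarizable continuum model of acetonitrile, at B3LYP-D3(BJ)/def2-SVP, in electronic energy. Next, the barrier, counted from the separated molecules, moves by 0.3 kcal/mol on the way from the gas phase into the SMD (solvation model based on density) continuum model of acetonitrile, at B3LYP-D3(BJ)/def2-SVP, in electronic energy: the two values count as about the same. Then, the barrier, counted from the separated molecules, moves by 0.9 kcal/mol on the way from the gas phase into a conductor-like polarizable continuum model of toluene, at B3LYP-D3(BJ)/def2-SVP, in electronic energy: the two values count as about the same. Finally, the barrier, counted from the separated molecules, moves by 0.1 kcal/mol on the way from the gas phase into the SMD (solvation model based on density) continuum model of toluene, at B3LYP-D3(BJ)/def2-SVP, in electronic energy: the two values count as about the same.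

Where does the step lead? The step shows a reaction energy that comes to -10.1 kcal/mol in electronic energy between the separate, relaxed molecules of the two sides at ωB97M-V/def2-TZVP//B3LYP-D3(BJ)/def2-SVP in the gas phase. The blind forecast of -4.0 kcal/mol for the reaction energy in electronic energy between the separate, relaxed molecules of the two sides at ωB97M-V/def2-TZVP//B3LYP-D3(BJ)/def2-SVP in the gas phase came out 6.1 kcal/mol too high. The path has a reaction energy that comes to -10.7 kcal/mol in electronic energy between the minima at the two ends of the path at ωB97M-V/def2-TZVP//B3LYP-D3(BJ)/def2-SVP in the gas phase. It also has a reaction energy that comes to -11.4 kcal/mol in electronic energy between the minima at the two ends of the path at B3LYP-D3(BJ)/def2-SVP in the gas phase.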